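`Fc1ccc([N:5]=[N+:6]=[N-:2])cc1.Fc1cc(F)cc([C:1]#[N:7])c1`

Today we look at one position, the group on N5, and at the four groups tried there: 4-fluorophenyl, isopropyl, 4-chlorophenyl and pentafluorophenyl. Start with the 4-fluorophenyl member, drawn here with its labels: `Fc1ccc([N:5]=[N+:6]=[N-:2])cc1.Fc1cc(F)cc([C:1]#[N:7])c1>>Fc1ccc(-[n:5]2[n:6][n:2][n:7][c:1]2-c2cc(F)cc(F)c2)cc1`.

What do you see? One molecule holds a chain of three nitrogen atoms, N5, N6 and N2, with the group on N5. The second molecule, `[N:7]#[C:1]c1cc(F)cc(F)c1`, is the same in all four members, and its cyano group holds C1 and N7. C1 also carries a ring with two fluorines, and that ring stays the same throughout.

What has to happen? Two bonds form, N5-C1 and N2-N7, and nothing breaks as drawn. The chain and the cyano group close into a ring of five atoms, N5, N6, N2, N7 and C1, which you find in the product `Fc1ccc(-n2nnnc2-c2cc(F)cc(F)c2)cc1`. The same two bonds form in every member.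

What differs from member to member? Only the group on N5, the very atom that takes up the new bond to C1. The other three members start from `CC(C)[N:5]=[N+:6]=[N-:2]`, `Clc1ccc([N:5]=[N+:6]=[N-:2])cc1` and `Fc1c(F)c(F)c([N:5]=[N+:6]=[N-:2])c(F)c1F`. N6 lies between N5 and N2, so the group stands at one end of the chain, right on a reacting atom, and N2 is the other end.

How do the members sort as drawn? In three of them N5 is bonded to a carbon of a six-membered ring. That ring has one fluorine at the para position in the 4-fluorophenyl member, one chlorine at the para position in the 4-chlorophenyl member, and a fluorine on each of its five remaining carbons in the pentafluorophenyl member. In the isopropyl member N5 is bonded to a carbon that carries two methyl groups and a hydrogen.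

To talk about heights you need a convention: unless something else is named, an energy here is an electronic energy at ωB97M-V/def2-TZVP on geometries from B3LYP-D3(BJ)/def2-SVP in the gas phase and a barrier is counted from the separated molecules. How high is the climb for each member? In rising order of the barrier in electronic energy above the separated molecules at ωB97M-V/def2-TZVP//B3LYP-D3(BJ)/def2-SVP in the gas phase: the isopropyl member, 23.6 kcal/mol, and the pentafluorophenyl member, 23.6 kcal/mol, about the same; the 4-fluorophenyl member, 25.4 kcal/mol, and the 4-chlorophenyl member, 25.5 kcal/mol, about the same. The whole series spans a range of 1.9 kcal/mol between the lowest and the highest value of the barrier in electronic energy above the separated molecules at ωB97M-V/def2-TZVP//B3LYP-D3(BJ)/def2-SVP in the gas phase in the series.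

Which other quantity moves from member to member along with that barrier? Ask about one at a time. Begin with the energy between the two sides of the reaction. You have a reaction energy for the 4-fluorophenyl member of -31.4 kcal/mol in electronic energy between the separate, relaxed molecules of the two sides at ωB97M-V/def2-TZVP//B3LYP-D3(BJ)/def2-SVP in the gas phase, beside a reaction energy for the isopropyl member of -34.7 kcal/mol in electronic energy between the separate, relaxed molecules of the two sides at ωB97M-V/def2-TZVP//B3LYP-D3(BJ)/def2-SVP in the gas phase. The calculation adds a reaction energy for the 4-chlorophenyl member of -30.8 kcal/mol in electronic energy between the separate, relaxed molecules of the two sides at ωB97M-V/def2-TZVP//B3LYP-D3(BJ)/def2-SVP in the gas phase, beside a reaction energy for the pentafluorophenyl member of -30.1 kcal/mol in electronic energy between the separate, relaxed molecules of the two sides at ωB97M-V/def2-TZVP//B3LYP-D3(BJ)/def2-SVP in the gas phase. Does the reaction energy go along with the barrier here?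

Among the four members, in two of the three pairs that differ in both, the lower barrier in electronic energy above the separated molecules at ωB97M-V/def2-TZVP//B3LYP-D3(BJ)/def2-SVP in the gas phase goes with the lower reaction energy between the separate, relaxed molecules of the two sides, in the other one with the higher: the two do not go one way together; in one further pair the barrier differs though the reaction energy does not.

Turn now to the new bond N2-N7 and its length at the transition state. In rising order of the length of N2-N7 at the transition state: the 4-chlorophenyl member, 2.02 Å, and the pentafluorophenyl member, 2.02 Å, and the 4-fluorophenyl member, 2.03 Å, about the same; the isopropyl member, 2.13 Å.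

For the next question you need one definition: bond orders are Wiberg bond orders in the IAO basis and charges are IAO charges, at B3LYP-D3(BJ)/def2-SVP. How far have the two new bonds come at the saddle point? The transition state is early in all four members. Take the three members with a ring on N5. N5-C1 stands at 32% of its change in bond order at the transition state of the 4-fluorophenyl member, and N2-N7 stands at 30% of its change in bond order. N5-C1 and N2-N7 are about equally far along at the transition state of the 4-fluorophenyl member. At the transition state of the 4-chlorophenyl member, N5-C1 and N2-N7 are about equally far along, and at the transition state of the pentafluorophenyl member, N5-C1 and N2-N7 are about equally far along. Then take the member whose group on N5 holds two methyl groups. N5-C1 stands at 33% of its change in bond order at the transition state of the isopropyl member, and N2-N7 stands at 26% of its change in bond order.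

Now one charge, on N7, the atom of the cyano group that takes up the bond to N2. Across the series you meet N7 with a charge of -0.25 e at the transition state of the 4-fluorophenyl member, beside N7 with a charge of -0.27 e at the transition state of the isopropyl member. The remaining two saddle points have N7 with a charge of -0.24 e at the transition state of the 4-chlorophenyl member, beside N7 with a charge of -0.24 e at the transition state of the pentafluorophenyl member.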